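`C[N+:2]([BH3-:4])=[C:5](C1OCCO1)C1OCCO1>>C[N:2]([BH2:4])[CH:5](C1OCCO1)C1OCCO1`

`CC[C:5](CC)=[N+:2](C)[BH3-:4]>>CC[CH:5](CC)[N:2](C)[BH2:4]`

Each of the two reactions drawn here, read from left to right, is a hydride shift from boron to carbon in the Lewis adduct of a borane and an imine.

One thing differs between the two structures: the group on C5. In the 1,3-dioxolan-2-yl member, C5 carries two 1,3-dioxolan-2-yl groups; in the ethyl member, it carries two ethyl groups. Worth spelling out for later: each 1,3-dioxolan-2-yl group is a saturated ring of five atoms, three carbons and two oxygens, attached through the carbon between the two oxygens. The rest of the reactant is common to both members. N2 bears a methyl group, is joined to B4 and is doubly bonded to C5, and it carries the formal positive charge. B4 holds three hydrogens, H4 among them, and carries the formal negative charge. In both reactions, H4-C5 forms and B4-H4 breaks in the same step, while C5-N2 drops to a single bond. The changed group sits directly on C5, an atom that gains a bond. Neither product has formal charges: N2 is bonded to the methyl group, B4 and C5; B4 keeps two hydrogens; and C5 is a saturated carbon bearing the former H4 and the two groups of its member.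

Gaps of 1.0 kcal/mol or less are left uncalled; all barriers here are electronic energies in the gas phase; the geometries come from B3LYP-D3(BJ)/def2-SVP for both levels; the two barriers have the same kind of zero: the reactant at its lowest located minimum.

At B3LYP-D3(BJ)/def2-SVP one finds a barrier of 24.9 kcal/mol for the 1,3-dioxolan-2-yl member and of 27.7 kcal/mol for the ethyl member; the 1,3-dioxolan-2-yl member's is the lower by 2.8 kcal/mol.

For the 1,3-dioxolan-2-yl member the barrier at B3LYP-D3(BJ)/def2-TZVP is 25.6 kcal/mol, for the ethyl member it is 28.1 kcal/mol; the 1,3-dioxolan-2-yl member's is the lower by 2.5 kcal/mol.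

Going from B3LYP-D3(BJ)/def2-SVP to B3LYP-D3(BJ)/def2-TZVP, the barrier of the 1,3-dioxolan-2-yl member moves by +0.7 kcal/mol, that of the ethyl member by +0.4 kcal/mol: the gap (the ethyl member's barrier less the 1,3-dioxolan-2-yl member's) goes from +2.8 kcal/mol to +2.5 kcal/mol and so moves by 0.3 kcal/mol.

Across 115 counted pairs of 80 reactions in this class, a gap moves by 0.3 kcal/mol in the median where a barrier moves by 0.3 kcal/mol (sizes alone), and by 0.6 kcal/mol or less in eight pairs of ten; 75 of the pairs have a gap that is called at B3LYP-D3(BJ)/def2-SVP: at B3LYP-D3(BJ)/def2-TZVP the order is kept in 72 of these, turned round in none and too close to call in 3; the count takes in this pair too.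

Where a further pair of the class comes in, the gap at B3LYP-D3(BJ)/def2-SVP stands for the gap at B3LYP-D3(BJ)/def2-TZVP, give or take 0.6 kcal/mol in eight cases of ten; a barrier's own median move, 0.3 kcal/mol, does not exceed a gap's 0.3 kcal/mol; none of these numbers says how accurate either level is.

Worked on this pair: a move of 0.3 kcal/mol, within the allowance of 0.6 kcal/mol; and the order stands: the lower barrier is the 1,3-dioxolan-2-yl member's at B3LYP-D3(BJ)/def2-SVP and at B3LYP-D3(BJ)/def2-TZVP.

How often such an estimate holds was counted on some computed cases of the class; for further cases it may hold less often.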